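Can you take me through this step and tell me how far its barrier gets corrected?

Start with the groups on the reacting atoms, as drawn in this reaction: `O/[N:6]=[C:9](/O)[C:3](=[O:5])[NH2:1]>>O[N:6]([C:9](O)=[C:3]=[O:5])[NH2:1]`. In this step a nitrogen-nitrogen bond forms, a carbon-nitrogen bond breaks, a carbon-carbon single bond becomes a double bond and a carbon-nitrogen double bond becomes a single bond; the steps of its class, steps that start from one molecule, taken from a public data set and computed anew, all share this pattern of bonds between the same elements. Of a structure only the changing bonds, and which of them have an atom in common, decide on membership; 9 non-hydrogen atoms is the largest member's size.

In the reactant, C3 is the carbon of an amide group: it carries the amino nitrogen N1, the carbonyl oxygen O5 and C9. C9 bears a hydroxyl group and is double-bonded to N6, and N6 bears a hydroxyl group of its own. The atoms N1, C3, C9 and N6 are linked in a chain, with N1 and N6 at its two ends. Two bonds change at N1: C3-N1 breaks and N1-N6 forms, in the same step. C9-C3 rises to a double bond and C9-N6 drops to a single bond. The new nitrogen-nitrogen bond is the mark of the product: N6 now bears the amino group, its hydroxyl group and C9, all through single bonds. C9 bears its hydroxyl group and a double bond to C3, and C3 now carries double bonds to both C9 and O5. At the saddle point, four of the five labelled atoms form a ring and the other labelled atom lies outside it.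

The two barriers told here count from the minimum at the reactant end of the path; in this class one molecule passes through the saddle point; all at B3LYP-D3(BJ)/def2-SVP in the gas phase, the geometries and harmonic frequencies too. To the electronic barrier is added the change in zero-point energy, the energy that a molecule's vibrations keep even at absolute zero. A correction of -2.1 kcal/mol leads from this step's barrier of 95.9 kcal/mol in electronic energy to 93.8 kcal/mol with zero-point energy. In the 56 steps counted for this class the median correction is -2.1 kcal/mol, four in five from -2.8 kcal/mol to -1.5 kcal/mol; this step's correction lies inside that range. A margin of 0.7 kcal/mol around the electronic barrier less 2.1 kcal/mol took in at least four in five of these steps: keep it for a further step. 95.9 kcal/mol less 2.1 kcal/mol leaves 93.8 kcal/mol; computed: 93.8 kcal/mol; the gap, 0.0 kcal/mol, lies inside the margin.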